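`[CH2:6]=[S+:1][O-:9].CC[C:2]#[C:3]C(=O)OC`

Which bonds have to be made and which broken at C6, C3, O9 and C2 in `[CH2:6]=[S+:1][O-:9].CC[C:2]#[C:3]C(=O)OC>>CC[C:2]1=[C:3](C(=O)OC)[CH2:6][S:1][O:9]1`? As drawn, from left to right, this step is a 1,3-dipolar cycloaddition of a sulfine (a thiocarbonyl oxide) to an alkyne.

Two bonds form, C6-C3 and O9-C2, and none breaks as drawn.

What do the two molecules bring to these bonds? The sulfine is a chain of three atoms. C6, a methylene end, is double-bonded to S1, and S1 is bonded to O9; S1 carries a formal positive charge and O9 a formal negative one. In the alkyne, C2 is triple-bonded to C3. An ethyl group sits on C2, and a methyl ester group sits on C3, attached through its carbonyl carbon.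

What becomes of the multiple bonds? C6-S1 drops to a single bond. C3-C2 drops to a double bond.

What stands on the product side? The product is one neutral molecule with a five-membered ring of three carbons, one sulfur and one oxygen, in the sequence C2, C3, C6, S1, O9. S1 and O9 carry no formal charge there. The ethyl group and the methyl ester group stand on the two carbons of the ring's double bond.

The energies are electronic, in the gas phase; a reaction energy is the difference between the separate, relaxed molecules of the two sides; one set of geometries, optimised at B3LYP-D3(BJ)/def2-SVP, serves both levels.

At B3LYP/def2-SVP this step's reaction energy is -67.5 kcal/mol; at B3LYP-D3(BJ)/def2-SVP it is -75.1 kcal/mol, a shift of -7.6 kcal/mol.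

Within the class, over 679 counted steps, shifts run from -10.6 kcal/mol to -6.5 kcal/mol in eight cases of ten, with a median of -8.7 kcal/mol; this step is among those counted and lies inside that span.

For a further step of this class, its reaction energy at B3LYP/def2-SVP less 8.7 kcal/mol stands for the one at B3LYP-D3(BJ)/def2-SVP, give or take 2.2 kcal/mol, as far as that span reaches from the median; that margin is on the change of level alone.

Worked on this step, -67.5 kcal/mol less 8.7 kcal/mol makes -76.2 kcal/mol, where B3LYP-D3(BJ)/def2-SVP gives -75.1 kcal/mol, a gap of 1.1 kcal/mol, inside the margin. Oxidised sulfur needs a larger basis than def2-SVP. B3LYP-D3(BJ)/def2-SVP puts this step's reaction energy too low: on the same geometries ωB97M-V/def2-TZVP gives -61.1 kcal/mol.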